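Look at the two molecules before anything else. The diene `[CH2:2]=[CH:9][C:6](=[CH2:3])Cl` carries a chlorine on C6, an inner carbon, and its ends C2 and C3 are plain methylene groups. The alkene `[CH2:4]=[C:8](Br)C(=O)OC` has a bromine and a methyl ester group on C8, while C4 is a bare methylene end. What has to happen to reach `COC(=O)[C@:8]1(Br)[CH2:4][CH2:2][CH:9]=[C:6](Cl)[CH2:3]1`? C2-C4 forms and C3-C8 forms. C2-C9, C6-C3 and C4-C8 each drop to a single bond, and C9-C6 rises to a double bond. At the transition state the reacting atoms form a ring of six atoms, with the diene s-cis and the approach endo.

How high should the climb be? The forecaster pictured all six electrons shifting at once, with no intermediate. It reasoned that the barrier would be the price of bending both partners and giving up two pi bonds, and it expected the two growing sigma bonds to pay part of that back. The forecaster thought the ester and the bromine would make the alkene electron poor, but it judged the bromine a weak helper. It expected the quaternary C8 and the chlorine on the diene to add something to the cost. For the reaction energy the forecaster argued that trading two pi bonds for two sigma bonds should release a lot, and it expected the quaternary carbon and the ring to take some of that away.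

Now you need a convention: the level is ωB97M-V/def2-TZVP//B3LYP-D3(BJ)/def2-SVP in the gas phase and the energies are given in electronic energy, unless something else is named; a barrier is counted from the separated molecules. For this saddle point the calculation finds a barrier of 17.0 kcal/mol in electronic energy above the separated molecules at ωB97M-V/def2-TZVP//B3LYP-D3(BJ)/def2-SVP in the gas phase. The blind forecast of 19.0 kcal/mol for the barrier in electronic energy above the separated molecules at ωB97M-V/def2-TZVP//B3LYP-D3(BJ)/def2-SVP in the gas phase lies 2.0 kcal/mol over the calculated value and counts as a hit. On the energy of the whole step, the blind forecast of -37.0 kcal/mol for the reaction energy in electronic energy between the separate, relaxed molecules of the two sides at ωB97M-V/def2-TZVP//B3LYP-D3(BJ)/def2-SVP in the gas phase lies 14.2 kcal/mol over the calculated value.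

Is that the only way to quote this barrier? You can walk through the kinds of energy one by one. To begin, going from electronic energy to electronic energy with zero-point energy at B3LYP-D3(BJ)/def2-SVP in the gas phase raises the barrier, counted from the separated molecules, by 1.6 kcal/mol. Next, going from electronic energy to enthalpy at B3LYP-D3(BJ)/def2-SVP in the gas phase moves the barrier, counted from the separated molecules, by 1.0 kcal/mol, which counts as about the same. The free energy of activation is the free energy of the transition state minus that of the starting molecules, with the thermal and entropy terms included. With it, going from electronic energy to free energy (harmonic, 1 atm) at B3LYP-D3(BJ)/def2-SVP in the gas phase raises the barrier, counted from the separated molecules, by 15.3 kcal/mol. Treat the low modes differently and you get a barrier of 32.8 kcal/mol in free energy (low modes after Grimme, 1 atm) above the separated molecules at ωB97M-V/def2-TZVP//B3LYP-D3(BJ)/def2-SVP in the gas phase. Change the standard state of the harmonic value and the same saddle point shows a barrier of 30.4 kcal/mol in free energy (harmonic, 1 M) above the separated molecules at ωB97M-V/def2-TZVP//B3LYP-D3(BJ)/def2-SVP in the gas phase.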